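`O=[N+]([O-])c1cccc(/[CH:4]=[CH:1]\[CH2:8][O:5][CH:6]=[CH2:9])c1`

Groups first, straight from the drawing. C4 carries the nitrophenyl ring and is double-bonded to C1. C1 is bonded to the methylene carbon C8, and C8 to the ether oxygen O5. O5 also carries the vinyl group, in which C6 is double-bonded to the terminal carbon C9. The step as drawn: `O=[N+]([O-])c1cccc(/[CH:4]=[CH:1]\[CH2:8][O:5][CH:6]=[CH2:9])c1>>O=[N+]([O-])c1cccc([C@@H:4]([CH2:9][CH:6]=[O:5])[CH:1]=[CH2:8])c1`. Reading across, C9-C4 forms and O5-C8 breaks. C6-O5 and C8-C1 each rise to a double bond, while C9-C6 and C1-C4 each drop to a single bond.

The step drawn here, read from left to right, is a Claisen-type [3,3]-sigmatropic rearrangement of an allyl vinyl or allyl aryl ether, sulfide or amine.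

The forecaster reasoned that the barrier would come mainly from partly breaking the strong O5-C8 bond while C9-C4 was still poorly formed. It reasoned that the aryl ring would lose its conjugation with C1-C4 as C4 became saturated, at some cost in energy. The forecaster expected the nitro group to offer little stabilization to positive character at C4. These effects should put the barrier somewhat above that of a bare allyl vinyl ether. For the overall energy, the forecaster reasoned that the exchange of bonds would be strongly favourable. It expected the lost aryl conjugation and the terminal alkene to offset part of that gain. The step should run clearly downhill.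

Time for an energy. The setting, unless another is named: electronic energy, ωB97M-V/def2-TZVP//B3LYP-D3(BJ)/def2-SVP, the gas phase, with a barrier measured from the reactant at its lowest located minimum. The calculation gives a 36.1 kcal/mol barrier in electronic energy above the reactant at its lowest located minimum at ωB97M-V/def2-TZVP//B3LYP-D3(BJ)/def2-SVP in the gas phase. The blind forecast of 29.0 kcal/mol for the barrier in electronic energy above the reactant at its lowest located minimum at ωB97M-V/def2-TZVP//B3LYP-D3(BJ)/def2-SVP in the gas phase was 7.1 kcal/mol too low.

Next, the kind of energy. Zero-point energy is the vibrational energy that a molecule keeps even in its lowest vibrational state. With that term included, the step carries a 34.3 kcal/mol barrier in electronic energy with zero-point energy above the reactant at its lowest located minimum at ωB97M-V/def2-TZVP//B3LYP-D3(BJ)/def2-SVP in the gas phase. As a shift, the barrier, counted from the reactant at its lowest located minimum, falls by 1.8 kcal/mol when electronic energy with zero-point energy takes the place of electronic energy at B3LYP-D3(BJ)/def2-SVP in the gas phase. Enthalpy comes next, with a 34.0 kcal/mol barrier in enthalpy above the reactant at its lowest located minimum at ωB97M-V/def2-TZVP//B3LYP-D3(BJ)/def2-SVP in the gas phase. Counted the same way, the barrier, counted from the reactant at its lowest located minimum, falls by 2.1 kcal/mol when enthalpy takes the place of electronic energy at B3LYP-D3(BJ)/def2-SVP in the gas phase. Harmonic free energy brings a 35.1 kcal/mol barrier in free energy (harmonic, 1 atm) above the reactant at its lowest located minimum at ωB97M-V/def2-TZVP//B3LYP-D3(BJ)/def2-SVP in the gas phase. The other standard state gives a 35.1 kcal/mol barrier in free energy (harmonic, 1 M) above the reactant at its lowest located minimum at ωB97M-V/def2-TZVP//B3LYP-D3(BJ)/def2-SVP in the gas phase. Treating the low modes after Grimme brings a 34.8 kcal/mol barrier in free energy (low modes after Grimme, 1 atm) above the reactant at its lowest located minimum at ωB97M-V/def2-TZVP//B3LYP-D3(BJ)/def2-SVP in the gas phase. As a shift, the barrier, counted from the reactant at its lowest located minimum, falls by 1.3 kcal/mol when free energy (low modes after Grimme, 1 atm) takes the place of electronic energy at B3LYP-D3(BJ)/def2-SVP in the gas phase. The other standard state again gives a 34.8 kcal/mol barrier in free energy (low modes after Grimme, 1 M) above the reactant at its lowest located minimum at ωB97M-V/def2-TZVP//B3LYP-D3(BJ)/def2-SVP in the gas phase.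

Now the level of theory. On the geometries optimised at B3LYP-D3(BJ)/def2-SVP, the saddle point's and those of the minima on both sides, the barrier in electronic energy above the reactant at its lowest located minimum in the gas phase comes to 30.9 kcal/mol at B3LYP-D3(BJ)/def2-SVP, 33.8 kcal/mol at PBE0-D3(BJ)/def2-SVP, 37.9 kcal/mol at ωB97X-D/def2-SVP and 36.1 kcal/mol at ωB97M-V/def2-TZVP. Taking the functionals in turn, set against B3LYP-D3(BJ)/def2-SVP, PBE0-D3(BJ)/def2-SVP//B3LYP-D3(BJ)/def2-SVP raises the barrier, counted from the reactant at its lowest located minimum, by 2.9 kcal/mol; both barriers are in electronic energy in the gas phase. Likewise, set against B3LYP-D3(BJ)/def2-SVP, ωB97X-D/def2-SVP//B3LYP-D3(BJ)/def2-SVP raises the barrier, counted from the reactant at its lowest located minimum, by 7.0 kcal/mol; both barriers are in electronic energy in the gas phase.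

Last, where the step leads. The path has a reaction energy of -16.0 kcal/mol in electronic energy between the minima at the two ends of the path at ωB97M-V/def2-TZVP//B3LYP-D3(BJ)/def2-SVP in the gas phase. The step shows a reaction energy of -14.7 kcal/mol in electronic energy between the minima at the two ends of the path at B3LYP-D3(BJ)/def2-SVP in the gas phase. It also has a reaction energy of -16.2 kcal/mol in electronic energy between the reactant and the product, each at its lowest located minimum at ωB97M-V/def2-TZVP//B3LYP-D3(BJ)/def2-SVP in the gas phase. The blind forecast of -17.0 kcal/mol for the reaction energy in electronic energy between the reactant and the product, each at its lowest located minimum at ωB97M-V/def2-TZVP//B3LYP-D3(BJ)/def2-SVP in the gas phase was 0.8 kcal/mol too low, which counts as a hit.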